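`FC(F)(F)c1ccc([N:4]=[N+:9]=[N-:2])cc1.FC(F)(F)[C:7]#[N:8]`

Two bonds have to form, N4-C7 and N2-N8, and no bond has to break outright: `FC(F)(F)c1ccc([N:4]=[N+:9]=[N-:2])cc1.FC(F)(F)[C:7]#[N:8]>>FC(F)(F)c1ccc(-[n:4]2[n:9][n:2][n:8][c:7]2C(F)(F)F)cc1`. The step drawn here, read from left to right, is a 1,3-dipolar cycloaddition of an organic azide to a cyano group.

The left side holds two molecules. One is an aryl azide: a benzene ring with the azide chain on one carbon and a trifluoromethyl group para to it. The chain runs N4, N9, N2 as drawn, with N4 attached to the benzene ring, a formal plus charge on N9 and a formal minus charge on N2. The other molecule is trifluoroacetonitrile, whose cyano group has C7 as its carbon and N8 as its terminal nitrogen.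

The right side holds one molecule, a tetrazole: a five-membered ring of four nitrogens and one carbon, with no formal charges anywhere in the drawing. The new N4-C7 bond links the azide nitrogen that bears the aryl group to the cyano carbon. The new N2-N8 bond links the two terminal nitrogens, one from each molecule. C7-N8 is a triple bond on the left and a ring bond on the right. N9-N2 is a double bond in the azide chain and a ring bond in the tetrazole.

Substituents at the reacting atoms: the aryl group on N4, the trifluoromethyl group on C7, and none on N2 or N8. In the tetrazole, those two groups stand on adjacent ring atoms.

In this class two molecules become one; geometries, harmonic frequencies and energies are all computed at B3LYP-D3(BJ)/def2-SVP in the gas phase; both reaction energies are taken between the separate, relaxed molecules of the two sides, the reactant side's energy being taken off the product side's. The electronic reaction energy of this step, -32.4 kcal/mol, becomes -28.6 kcal/mol with zero-point energy: the correction amounts to +3.8 kcal/mol. Every vibration keeps some energy even at absolute zero, its zero-point energy, and the correction is the change of that energy; where two molecules join, part of their translation and rotation turns into new vibrations, which add to the product side's zero-point energy. For the 30,156 computed steps of whatever class in which two molecules become one, the largest with 28 non-hydrogen atoms, the corrections centre on a median of +4.5 kcal/mol, with four in five between +3.4 kcal/mol and +5.6 kcal/mol; a step of an unknown class can go by the rule by the count of molecules: add 4.5 kcal/mol to its electronic reaction energy, with a margin of 1.1 kcal/mol. That count is mostly of cycloadditions, though, and a whole class of any kind can lie outside its margin. In this class by itself 31 steps are counted: a median correction of +4.0 kcal/mol, with four in five from +3.8 kcal/mol to +4.3 kcal/mol; this step's own correction lies at the lower end of that range. With the class known, add 4.0 kcal/mol to a further step's electronic reaction energy to get the one with zero-point energy, with a margin of 0.3 kcal/mol, that range's farthest reach from its median, which covers at least four in five of the counted steps; the two margins come from how far the corrections scatter; the error of the level itself is in neither. Worked on this step, the rule by the count of molecules gives -27.9 kcal/mol; the calculation has -28.6 kcal/mol; the two lie 0.7 kcal/mol apart, inside the count's margin of 1.1 kcal/mol. The class's rule, worked likewise: -32.4 kcal/mol plus 4.0 kcal/mol gives -28.4 kcal/mol, and that lies 0.2 kcal/mol from the computed -28.6 kcal/mol, inside the class's margin of 0.3 kcal/mol; here the class's rule comes nearer.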